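Before anything else, look at which groups sit where in this drawing: `CO[C-:9]([CH:7]=[CH2:5])[N+:2]#[C:8]C>>CO[C:9]1=[CH:7][CH2:5][C:8](C)=[N:2]1`. C9 carries the formal negative charge, and it holds a methoxy group, N2 and a vinyl group made up of C7 and C5. N2 carries the formal positive charge and is triply bonded to C8. C8 bears a methyl group. C5 is the methylene end of the vinyl group, and it starts out at one end of an open chain, with C7, C9 and N2 between it and C8.

As drawn, from left to right, this step is a 1,5-electrocyclisation of a C-vinyl nitrile ylide.

On the right of the drawing, C8-C5 forms. C9-C7 rises to a double bond, C7-C5 drops to a single bond and N2-C8 drops to a double bond. The product is a five-membered ring with one nitrogen in it, and the formal charges are gone. The methoxy group and the methyl group both stay on, each on its own ring carbon.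

The saddle point of this ring closure and the minima on both sides were optimised at B3LYP-D3(BJ)/def2-SVP. Every other level here is a single point on those geometries. Anyone planning to make this ring has two plain questions. How high is the barrier at each level? And how far does each single point stand from the level that supplied the geometries?

For the energies, what follows is electronic energy at B3LYP-D3(BJ)/def2-SVP in the gas phase wherever nothing else is named, with each barrier counted from the reactant at its lowest located minimum. Closing C8-C5 faces a 10.1 kcal/mol barrier in electronic energy above the reactant at its lowest located minimum at B3LYP-D3(BJ)/def2-SVP in the gas phase.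

Now the single points on the same structures. The next entry is a 9.8 kcal/mol barrier in electronic energy above the reactant at its lowest located minimum at M06-2X/6-31G(d)//B3LYP-D3(BJ)/def2-SVP in the gas phase. Another single point shows a 7.8 kcal/mol barrier in electronic energy above the reactant at its lowest located minimum at ωB97M-V/def2-TZVP//B3LYP-D3(BJ)/def2-SVP in the gas phase. The remaining one shows an 8.9 kcal/mol barrier in electronic energy above the reactant at its lowest located minimum at ωB97X-D/6-311+G(d,p)//B3LYP-D3(BJ)/def2-SVP in the gas phase.

What about the two ends of the step? The open chain and the ring are separated by a reaction energy in electronic energy between the separate, relaxed molecules of the two sides at B3LYP-D3(BJ)/def2-SVP in the gas phase that comes to -45.8 kcal/mol. Beside it stands a reaction energy in electronic energy between the separate, relaxed molecules of the two sides at M06-2X/6-31G(d)//B3LYP-D3(BJ)/def2-SVP in the gas phase that comes to -54.2 kcal/mol. The next single point brings a reaction energy in electronic energy between the separate, relaxed molecules of the two sides at ωB97M-V/def2-TZVP//B3LYP-D3(BJ)/def2-SVP in the gas phase that comes to -54.4 kcal/mol. The remaining one brings a reaction energy in electronic energy between the separate, relaxed molecules of the two sides at ωB97X-D/6-311+G(d,p)//B3LYP-D3(BJ)/def2-SVP in the gas phase that comes to -53.1 kcal/mol.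

Back to the barrier, then, and the gap between each single point and the level of the geometries. Set against B3LYP-D3(BJ)/def2-SVP, M06-2X/6-31G(d)//B3LYP-D3(BJ)/def2-SVP moves the barrier, counted from the reactant at its lowest located minimum, by 0.3 kcal/mol, which counts as about the same, both in electronic energy in the gas phase. Next in line, set against B3LYP-D3(BJ)/def2-SVP, ωB97M-V/def2-TZVP//B3LYP-D3(BJ)/def2-SVP lowers the barrier, counted from the reactant at its lowest located minimum, by 2.3 kcal/mol, both in electronic energy in the gas phase. And for the remaining single point, set against B3LYP-D3(BJ)/def2-SVP, ωB97X-D/6-311+G(d,p)//B3LYP-D3(BJ)/def2-SVP lowers the barrier, counted from the reactant at its lowest located minimum, by 1.2 kcal/mol, both in electronic energy in the gas phase.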